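`CS[C:8]1=[C:5](C)[C@H:9]2[C:4](=O)[O:11][C@@H:1]1[CH:3]=[CH:2]2`

C9-C4 and C1-O11 are the two bonds to look at in `CS[C:8]1=[C:5](C)[C@H:9]2[C:4](=O)[O:11][C@@H:1]1[CH:3]=[CH:2]2>>O=[C:4]=[O:11].CS[c:8]1[cH:1][cH:3][cH:2][cH:9][c:5]1C`. The step drawn here, read from left to right, is a retro-Diels-Alder loss of carbon dioxide from the bicyclic adduct of a 2-pyrone and an alkyne.

What is the reactant? A six-membered carbon ring runs through C1, C8, C5, C9, C2 and C3, with double bonds at C5-C8 and C2-C3. A two-atom lactone bridge, C4 and O11, spans this ring from C9 to C1.

What sits at the reacting atoms? C9 and C1 each carry one hydrogen, and C4 carries a carbonyl oxygen. C8 bears a methylsulfanyl group, and C5 bears a methyl group.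

What are the products? One is carbon dioxide, made up of C4, its carbonyl oxygen and O11. The other is a benzene ring built from the six ring carbons, with its two substituents on the neighbouring atoms C8 and C5.

Which bonds are gone, and which are new? C9-C4 breaks and C1-O11 breaks. No pair of atoms is newly joined. O11-C4 rises to a double bond. C1-C8, C3-C1, C9-C2 and C9-C5 each gain double-bond character. C5-C8 and C2-C3, double in the reactant, are benzene ring bonds in the product.

The comparison is of electronic energies in the gas phase; both levels are run on one set of geometries, from B3LYP-D3(BJ)/def2-SVP; each reaction energy is taken between the separate, relaxed molecules of the two sides. For this step the calculation gives a reaction energy of -50.7 kcal/mol at B3LYP/def2-SVP and of -45.3 kcal/mol at B3LYP-D3(BJ)/def2-SVP: a shift of +5.4 kcal/mol. For this class (367 counted steps), the shift has a median of +5.7 kcal/mol, eight of ten from +5.4 kcal/mol to +6.4 kcal/mol; this step, one of those counted, lies at the lower end of that span. As to a further step of the class, add 5.7 kcal/mol to the value at B3LYP/def2-SVP, and the result estimates that step's reaction energy at B3LYP-D3(BJ)/def2-SVP, allowing 0.7 kcal/mol, that span's farthest reach from its median; what the margin covers is the shift's spread among the counted steps, not the error of either level. For this step the rule yields -50.7 kcal/mol plus 5.7 kcal/mol, that is -45.0 kcal/mol, where B3LYP-D3(BJ)/def2-SVP gives -45.3 kcal/mol, 0.3 kcal/mol away, inside the margin.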